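Which bonds change in `CC(C)C(C)(C)[C:3]#[CH:5].C[S:7][OH:2]>>CC(C)C(C)(C)/[CH:3]=[CH:5]/[S@@:7](C)=[O:2]`, and what barrier does this step have? The alkyne `[CH:5]#[C:3]C(C)(C)C(C)C` is terminal: C5 carries one hydrogen, and C3 carries a carbon with two methyl groups and an isopropyl group. In the sulfenic acid `C[S:7][OH:2]`, S7 carries a methyl group and O2, and O2 carries H2. The step drawn here, read from left to right, is a syn addition of a sulfenic acid to an alkyne over five centres, giving the vinyl sulfoxide. Two bonds form and one breaks. S7 bonds to the terminal carbon: C5-S7 forms. H2 passes from O2 to C3: O2-H2 breaks and C3-H2 forms. C3-C5, a triple bond in the alkyne, is a double bond in `CC(C)C(C)(C)/[CH:3]=[CH:5]/[S@@:7](C)=[O:2]`. On that double bond, C3 carries the former H2 and the alkyl group, and C5 carries its own hydrogen and S7. As drawn, the alkyl group and S7 stand trans across it, which places H2 and S7 on the same side. In the product S7 carries the methyl group, C5 and O2, with the link to O2 drawn as a double bond, and it is drawn as a stereocentre. Every barrier is taken from the separated molecules; no structure was relaxed in a solvent model: each such model acts on the gas-phase geometries as they are; the barriers told here are electronic energies, all at B3LYP-D3(BJ)/def2-SVP. For this step a barrier of 10.0 kcal/mol in the gas phase stands beside one of 12.8 kcal/mol in a conductor-like polarizable continuum model of acetonitrile, a shift of +2.8 kcal/mol with the change of medium. Looking at all 338 counted steps of this class, the barrier shifts by a median of +3.0 kcal/mol, in eight of ten steps by +2.3 kcal/mol to +3.7 kcal/mol; this step is one of the counted; it lies within that span. With a further step of the class in view, to get the barrier in the conductor-like model of acetonitrile, add 3.0 kcal/mol to the one in the gas phase; the margin that goes with the estimate is 0.7 kcal/mol, the farthest that the span runs from its median; the margin tells how well the one medium's barrier can stand in for the other's, nothing on the continuum model's accuracy. This step's barrier by the rule is 10.0 kcal/mol plus 3.0 kcal/mol, which is 13.0 kcal/mol; computed in the conductor-like model of acetonitrile, the barrier is 12.8 kcal/mol, and that leaves 0.2 kcal/mol, inside the margin; with nothing added the gap would be 2.8 kcal/mol.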